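In `CC1[NH:6][C:3]1(O)[OH:5].C[CH:4]=[CH2:1]>>CC([NH:6][CH:4](C)[CH3:1])[C:3](O)=[O:5]` two bonds have to be made, C1-H5 and C4-N6, and two have to be broken, O5-H5 and N6-C3. As drawn, `CC1[NH:6][C:3]1(O)[OH:5]` is a three-membered ring of N6, C3 and a methyl-bearing carbon, and C3 carries two hydroxyl groups, one of them O5 with H5. In `[CH2:1]=[CH:4]C`, C4 bears the methyl group and C1 is the methylene end. The hydrogen H5 has to reach C1, and N6 has to reach C4. The three-membered ring is lost when N6-C3 breaks. In the same step, C3-O5 rises to a double bond and C4-C1 drops to a single bond, which leaves the open chain of `CC(C)NC(C)C(=O)O`.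

At the saddle point, the reacting atoms C1, H5, O5, C3, N6 and C4 form a ring of six atoms. This saddle point and the minima on both sides were optimised at B3LYP-D3(BJ)/def2-SVP. The other levels, B3LYP/def2-SVP, M06-2X/def2-TZVP and ωB97M-V/def2-TZVP, are single points on those geometries. Two questions are open. How high is the barrier at each of these levels? And how far does its value differ from level to level?

Unless something else is named, an energy here is an electronic energy at B3LYP-D3(BJ)/def2-SVP in the gas phase, and a barrier is counted from the separated molecules. The basis set stays that of the optimisation at the first single point, where set against B3LYP-D3(BJ)/def2-SVP, B3LYP/def2-SVP//B3LYP-D3(BJ)/def2-SVP raises the barrier, counted from the separated molecules, by 6.9 kcal/mol, both in electronic energy in the gas phase. Functional and basis set both change at the second single point. There, set against B3LYP-D3(BJ)/def2-SVP, M06-2X/def2-TZVP//B3LYP-D3(BJ)/def2-SVP raises the barrier, counted from the separated molecules, by 8.6 kcal/mol, both in electronic energy in the gas phase. The third single point brings another change of both. Here, set against B3LYP-D3(BJ)/def2-SVP, ωB97M-V/def2-TZVP//B3LYP-D3(BJ)/def2-SVP raises the barrier, counted from the separated molecules, by 8.0 kcal/mol, both in electronic energy in the gas phase.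

Now the barriers themselves, beginning from the reference. The calculation puts the step at a 23.6 kcal/mol barrier in electronic energy above the separated molecules at B3LYP-D3(BJ)/def2-SVP in the gas phase. The first single point gives a 30.5 kcal/mol barrier in electronic energy above the separated molecules at B3LYP/def2-SVP//B3LYP-D3(BJ)/def2-SVP in the gas phase. The second gives a 32.3 kcal/mol barrier in electronic energy above the separated molecules at M06-2X/def2-TZVP//B3LYP-D3(BJ)/def2-SVP in the gas phase. The third gives a 31.6 kcal/mol barrier in electronic energy above the separated molecules at ωB97M-V/def2-TZVP//B3LYP-D3(BJ)/def2-SVP in the gas phase.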